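Shown `[N-:9]=[N+:8]=[O:6].COB(OC)/[CH:3]=[CH:4]/C>>COB(OC)[C@@H:3]1[O:6][N:8]=[N:9][C@H:4]1C`, the forecaster thought first of a sluggish addition. The step drawn here, read from left to right, is a 1,3-dipolar cycloaddition of nitrous oxide to an alkene. Partner A is `[N-:9]=[N+:8]=[O:6]`, which bears O6, N8 and N9, and partner B is `C/[CH:4]=[CH:3]/B(OC)OC`, which bears C3 and C4.

The drawing can be read before anything is reckoned. On the left, O6 is double-bonded to N8, N8 is double-bonded to N9, N8 carries a formal positive charge and N9 a formal negative one. C3 and C4 share a double bond, C3 bears boron with its two methoxy groups, and C4 bears a methyl group. Two bonds form, O6-C3 and N9-C4, and a five-membered ring of C3, O6, N8, N9 and C4 closes. O6-N8 and C3-C4 each drop to a single bond, and the formal charges are gone from the drawn product.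

The forecaster judged the three-atom molecule to be very stable and weakly polarizable. It reasoned that the frontier orbitals of this molecule were poorly matched to those of an ordinary alkene. The forecaster concluded that this poor match should make the addition slow, and it guessed a figure for the barrier on that ground. The forecaster reasoned that the empty p orbital on boron should pull electron density from the double bond and leave C4 relatively poor in electrons. It reasoned that N9 should be the most nucleophilic end of the chain, and it judged O6 to be a poor nucleophile, but this ranking is probably mistaken, since in nitrous oxide the oxygen is usually taken to be the more nucleophilic end. The forecaster expected N9-C4 to be the shorter of the two new bonds at the transition state, and it guessed a length for each. The forecaster thought that a strongly exothermic step with poor orbital matching should put the transition state near the middle of the path.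

The geometry comes first. At the saddle point O6, N8, N9, C4 and C3 form a ring of five atoms. The optimised structure has an N9-C4 distance of 1.94 Å at the transition state. The forecast of 2.10 Å for N9-C4 came out 0.16 Å too long. The carbon-oxygen contact in the same structure comes with an O6-C3 distance of 2.13 Å. The forecast of 2.30 Å for O6-C3 came out 0.17 Å too long. The finished ring carries an O6-C3 distance of 1.45 Å at the product end of the path and an N9-C4 distance of 1.49 Å.

How far have the bonds come at the saddle point? For this question, by bond order is meant the Wiberg bond order in the IAO basis, by charge the IAO charge, at B3LYP-D3(BJ)/def2-SVP. The bond order of N9-C4 at the transition state, 0.47, is larger than that of O6-C3, 0.32. The three-atom chain and the carbon-carbon bond carry O6-N8 with a bond order of 1.38 at the transition state, N9-N8 with a bond order of 2.07 and C3-C4 with a bond order of 1.41. In the computed path, N9-C4 stands at 49% of its change in bond order, and O6-C3 stands at 34% of its change in bond order. The two forming bonds have made 42% of their change in bond order on average. The blind forecast that the transition state would be central holds: the saddle point is central. Along the path the bonds change in one stage.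

That leaves the height of the pass, and with it the convention for the energies: unless the sentence names something else, read every energy as electronic energy at ωB97M-V/def2-TZVP on geometries from B3LYP-D3(BJ)/def2-SVP in the gas phase and every barrier as measured from the complex of the two partners. The orbitals of the two partners are a natural place to begin. Partner A has the HOMO of partner A at -9.4 eV at B3LYP-D3(BJ)/def2-SVP, and partner B has the HOMO of partner B at -6.9 eV at B3LYP-D3(BJ)/def2-SVP. The gap from the HOMO of partner B to the LUMO of partner A at B3LYP-D3(BJ)/def2-SVP, 6.4 eV, is smaller than the gap from the HOMO of partner A to the LUMO of partner B at B3LYP-D3(BJ)/def2-SVP, 8.9 eV. The next question is what it costs to bring each partner into its saddle-point shape. The electronic distortion energy of partner B at B3LYP-D3(BJ)/def2-SVP in the gas phase, 8.9 kcal/mol, is smaller than that of partner A, 36.3 kcal/mol. Opposite these costs stands an electronic interaction energy of -23.5 kcal/mol between the two distorted partners at the transition state at B3LYP-D3(BJ)/def2-SVP in the gas phase. For the step as a whole, the calculation gives a -5.4 kcal/mol reaction energy at ωB97M-V/def2-TZVP//B3LYP-D3(BJ)/def2-SVP in the gas phase, in electronic energy, between the minima at the two ends of the path. Now the barrier itself: level after level on the same structures (the saddle point and the minima on both sides, from B3LYP-D3(BJ)/def2-SVP), the barrier in electronic energy above the complex of the two partners in the gas phase reads 27.5 kcal/mol at B3LYP-D3(BJ)/def2-SVP, 27.6 kcal/mol at PBE0-D3(BJ)/def2-SVP, 28.6 kcal/mol at PBE0-D3(BJ)/def2-TZVP, 31.4 kcal/mol at ωB97X-D/def2-SVP and 31.7 kcal/mol at ωB97M-V/def2-TZVP. The blind forecast of 27.0 kcal/mol for the barrier in electronic energy above the complex of the two partners at ωB97M-V/def2-TZVP//B3LYP-D3(BJ)/def2-SVP in the gas phase came out 4.7 kcal/mol too low.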